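`OC[C:9](/[CH:3]=[CH:8]\[CH:5]=[CH2:6])=[CH2:4]>>OC[C:9]1=[CH:3][CH:8]=[CH:5][CH2:6][CH2:4]1`

`CNC(=O)[C:9](/[CH:3]=[CH:8]\[CH:5]=[CH2:6])=[CH2:4]>>CNC(=O)[C:9]1=[CH:3][CH:8]=[CH:5][CH2:6][CH2:4]1`

The pair shown is made of two reactions of a single class: from left to right as drawn, a 6 pi electrocyclic ring closure each time.

The hydroxymethyl member and the methylcarbamoyl member have the same labelled carbon chain, C4, C9, C3, C8, C5, C6, and the same bond changes along it. The left-hand side of each reaction is an open-chain triene with methylene ends at C4 and C6. The right-hand side of each is a cyclohexadiene, a six-membered carbon ring. C6-C4 forms, joining two atoms that are unbonded on the left-hand side. C6-C5, C8-C3 and C9-C4 each drop to a single bond. C5-C8 and C3-C9 each rise to a double bond. The one group that is changed stands on C9. In the hydroxymethyl member, C9 carries a methylene carbon bearing a hydroxyl oxygen; in the methylcarbamoyl member, it carries a carbonyl carbon bearing a nitrogen with a methyl group. On the left-hand side, C9 is double-bonded to C4 and singly bonded to C3. On the right-hand side, C9 is a ring atom, double-bonded to C3 and singly bonded to C4. On both sides the group sits directly on an atom whose bonds change, and C9 is next to C4, one end of the new bond.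

The structures of reactants and products were optimised once, in the gas phase, and both media use them; right-hand side less left-hand side, taken between the reactant and the product, each at its lowest located minimum: that is either member's reaction energy; two reaction energies within 1.0 kcal/mol of each other are too close to call; otherwise the more negative one is named as the lower; what is compared throughout is the electronic reaction energy at B3LYP-D3(BJ)/def2-SVP.

The hydroxymethyl member's reaction energy in the gas phase amounts to -20.1 kcal/mol, the methylcarbamoyl member's to -21.5 kcal/mol: the methylcarbamoyl member is lower in reaction energy by 1.4 kcal/mol.

In a conductor-like polarizable continuum model of acetonitrile the reaction energy of the hydroxymethyl member is -19.8 kcal/mol and that of the methylcarbamoyl member -21.8 kcal/mol; the two differ by 2.0 kcal/mol, with the methylcarbamoyl member the lower.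

Run the methylcarbamoyl member's reaction forwards and the hydroxymethyl member's backwards, on paper: the energy of that exchange is the methylcarbamoyl member's reaction energy less the hydroxymethyl member's.

On going from the gas phase to the conductor-like model of acetonitrile the reaction energy of the hydroxymethyl member shifts by +0.3 kcal/mol, the one of the methylcarbamoyl member by -0.3 kcal/mol: the difference goes from -1.4 kcal/mol to -2.0 kcal/mol, a change of 0.6 kcal/mol.

From 88 reactions of this class 108 pairs were formed and counted: by size, reaction energies shift by 0.4 kcal/mol in the median and differences change by 0.2 kcal/mol; eight in ten differences change by no more than 0.6 kcal/mol; of 81 pairs with a lower member in the gas phase, that member is still the lower in the conductor-like model of acetonitrile in 73, the other one in none, and the call is too close in 8; that count includes this pair.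

On a further pair from this class, estimate the difference in the conductor-like model of acetonitrile by the one in the gas phase; eight times out of ten the two lie within 0.6 kcal/mol; in 73 of the 81 ranked pairs the lower member stays the same; the 0.2 kcal/mol of a difference compares with 0.4 kcal/mol for a reaction energy on its own: at least double; what is measured is the change of medium, not the error of the continuum model.

Held against that rule, this pair's difference changes by 0.6 kcal/mol, within the rule's 0.6 kcal/mol; in the gas phase as in the conductor-like model of acetonitrile, the lower reaction energy belongs to the methylcarbamoyl member.

How often such an estimate holds was counted on some computed cases of the class; for further cases it may hold less often.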